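How far along its path does the saddle point of the step `FC(F)(F)[C:3]([CH:10]=[C:8]=[O:9])=[O:7].C[Si](C)(C)[C:5]#[CH:1]>>C[Si](C)(C)[c:5]1[c:8](=[O:9])[cH:10][c:3](C(F)(F)F)[o:7][cH:1]1` lie, and where does that stand among the steps of its class?

The bonds to be made are O7-C1, from the ketone oxygen O7 to the alkyne carbon C1, and C8-C5, from the central ketene carbon C8 to the alkyne carbon C5. As drawn, no bond breaks outright: every other change is a change of bond order.

As drawn, from left to right, this step is a [4+2] cycloaddition of an alpha-oxoketene with an alkyne to a 4H-pyran-4-one.

The ketene partner is `FC(F)(F)[C:3]([CH:10]=[C:8]=[O:9])=[O:7]`. Its chain runs from the trifluoromethyl group to C3, which holds O7 by a double bond, then to C10, which bears a hydrogen, then to C8, which holds O9 by a double bond. The alkyne is `C[Si](C)(C)[C:5]#[CH:1]`, with a hydrogen on C1 and a trimethylsilyl group on C5.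

The ketone double bond O7-C3 drops to a single bond. The carbon-carbon double bond of the ketene, C10-C8, drops to a single bond. C3-C10, a single bond in the ketene, rises to a double bond. C1-C5, the triple bond of the alkyne, drops to a double bond.

The product is `C[Si](C)(C)[c:5]1[c:8](=[O:9])[cH:10][c:3](C(F)(F)F)[o:7][cH:1]1`, a six-membered ring with one oxygen in it. Going round it from the ring oxygen O7, the next atom is C1, which keeps its hydrogen. C5 comes next and keeps the trimethylsilyl group. Then comes C8, which carries the exocyclic oxygen O9, and then C10 with its hydrogen. C3 closes the round, bearing the trifluoromethyl group and bonded to O7.

At the reacting atoms, then, the two ends of the alkyne differ as drawn: C1 bears a hydrogen and C5 a silicon group. The ketene end C8 bears only O9 and C10, while O7 sits on the carbon that carries the trifluoromethyl group. Each new bond joins one end of the ketene chain to one end of the alkyne.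

Counted from the complex of the two partners, the energies are electronic, at B3LYP-D3(BJ)/def2-SVP in the gas phase; how far a bond has come is measured by the share made of its change in Wiberg bond order from end to end of the path.

16.3 kcal/mol up to the saddle point, -53.4 kcal/mol from end to end of the path.

The saddle point in numbers: O7-C1 2.28 Å (bond order 0.15) and C8-C5 2.04 Å (bond order 0.36).

24%: so far, on the mean, the two forming bonds have come at the saddle point; over 102 steps of the class, computed alike, the median is 24%, and the middle eight tenths run from 15% to 27%: this step lies inside that span.

These steps split at their median reaction energy, -58.8 kcal/mol: the more downhill half has its saddle points at a median of 21%, the other half at 26%: in this class the bonds have come less far at the saddle points of the more downhill steps; this step is of the less downhill half.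

Three classes computed alike, in the order of their median reaction energies, each with that median and with the median of how far the bonds have come at its saddle points: this step's own class, 102 steps: -58.8 kcal/mol, 24%; 75 steps of the kind a transfer of two hydrogens from formic acid to an imine, drawn as one step: -19.4 kcal/mol, 50%; 175 steps of the kind a 1,5-shift of an acyl group between the two oxygens of an enol ester of a 1,3-dicarbonyl compound: +0.3 kcal/mol, 50%.

In 0 of every 100 steps of this step's class the bond that stands in O7-C1's place is further along at the saddle point than the one in C8-C5's, in 81 the other way round; in 19 the two are level or no call can be made; in this step C8-C5 is the further along.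

Eight of ten or more of the steps of this step's class keep within 9 points of its median; allow for as much on a next step of the class; less far the more downhill that next step is.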